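What has to happen to the bonds in `C=[C:8]([CH:6]=O)[CH:2]=[C:9](C)C>>C=[C:8]1[CH:2]([CH:6]=O)[C:9]1(C)C`, and how high is the barrier of this step?

Start with the bonds: C8-C9 and C6-C2 have to be made, C8-C6 has to be broken, and C9-C2 drops to a single bond in the same step. Its class: steps of two public data sets, computed anew, in which bonds between the same elements form, break and change their order in the same pattern.

Now the molecules. The reactant, `C=[C:8]([CH:6]=O)[CH:2]=[C:9](C)C`, is an open-chain aldehyde with a diene in its backbone, and it holds no ring. C8 is its branching atom: it carries a methylene end through a double bond, and the formyl carbon C6 and the carbon C2 through single bonds. C2 bears one hydrogen and is joined to C9 by a double bond. C9 carries two methyl groups. C6 bears one hydrogen and the aldehyde oxygen.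

In this step the formyl group moves from C8 to C2, and at C8 the partner C6 is replaced by C9. The double bond from C8 to its methylene end and the carbon-oxygen double bond of the formyl group stand on both sides as drawn. The product, `C=[C:8]1[CH:2]([CH:6]=O)[C:9]1(C)C`, is an isomer of the reactant, and what is new in it is a ring of three carbon atoms: C2, C8 and C9. C8 bears the methylene end, C2 now bears the hydrogen and the formyl group, and C9 bears the two methyl groups. At the saddle point, the reacting atoms C2, C6, C8 and C9 form a ring of four atoms.

Counted from the minimum at the reactant end of the path: electronic energies, gas phase, geometries from B3LYP-D3(BJ)/def2-SVP throughout. The barrier of this step: 86.2 kcal/mol at M06-2X/def2-TZVP; 87.5 kcal/mol at ωB97M-V/def2-TZVP; the move, +1.3 kcal/mol. For that change the class's median is +0.8 kcal/mol over 256 steps computed alike; eight of ten lie between -0.4 kcal/mol and +2.1 kcal/mol; this step lies inside that span. The barrier at M06-2X/def2-TZVP with the class's median added came within 1.3 kcal/mol of the barrier at ωB97M-V/def2-TZVP in eight of ten or more of these steps: allow for as much on a next step of the class. This step's own sum, 87.0 kcal/mol, misses its barrier at ωB97M-V/def2-TZVP by 0.5 kcal/mol: within the allowance; with nothing added the two barriers lie 1.3 kcal/mol apart; this step is one of the 256 steps counted.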